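`CO[C:3]([O:9][CH2:1][C:5](C(F)F)=[CH2:7])=[S:8]`

The bonds to be made and broken are S8-C7 and O9-C1, read off `CO[C:3]([O:9][CH2:1][C:5](C(F)F)=[CH2:7])=[S:8]>>CO[C:3](=[O:9])[S:8][CH2:7][C:5](C(F)F)=[CH2:1]`. As drawn, from left to right, this step is a [3,3] rearrangement of an O-allylic thiono compound to the S-allylic thiolo compound, drawn as one step. The reactant, `[CH2:7]=[C:5]([CH2:1][O:9][C:3](=[S:8])OC)C(F)F`, has C3 as its thiocarbonyl carbon, with a double bond to S8, a single bond to O9 and a methoxy group. O9 is joined to the methylene carbon C1, and C1 to C5. C5 carries a difluoromethyl group and a double bond to the methylene end C7. The product, `[CH2:1]=[C:5]([CH2:7][S:8][C:3](=[O:9])OC)C(F)F`, has C3 as a carbonyl carbon, with a double bond to O9, a single bond to S8 and its methoxy group. S8 is joined to the methylene carbon C7, and C7 to C5. C5 carries the difluoromethyl group and a double bond to the methylene end C1. On the product side S8-C7 is the new bond, and O9-C1 is gone. C3-O9 rises to a double bond, and S8-C3 drops to a single bond. C1-C5 rises to a double bond, and C5-C7 drops to a single bond. C5 is the middle carbon of the three-carbon unit C1, C5, C7, and the carbon of its difluoromethyl group bears two fluorines and one hydrogen. All energies are electronic energies in the gas phase; both levels are run on one set of geometries, from B3LYP-D3(BJ)/def2-SVP; a reaction energy is the difference between the reactant and the product, each at its lowest located minimum. From B3LYP-D3(BJ)/def2-SVP to B3LYP-D3(BJ)/def2-TZVP this step's reaction energy goes from -14.9 kcal/mol to -17.3 kcal/mol, a shift of -2.4 kcal/mol. In this class, with 367 steps counted, the shift has a median of -2.3 kcal/mol, eight of ten from -2.7 kcal/mol to -1.8 kcal/mol; this step, one of those counted, lies inside that span. For a further step in this class, the estimate of the reaction energy at B3LYP-D3(BJ)/def2-TZVP is the value at B3LYP-D3(BJ)/def2-SVP less 2.3 kcal/mol, with a margin of 0.5 kcal/mol, that span's farthest reach from its median; it is the shift's spread that the margin measures: how near either level comes to the true value is another matter. Worked on this step, -14.9 kcal/mol less 2.3 kcal/mol makes -17.2 kcal/mol; the calculation at B3LYP-D3(BJ)/def2-TZVP has -17.3 kcal/mol, 0.1 kcal/mol away, inside the margin; taken over unchanged, the value at B3LYP-D3(BJ)/def2-SVP would lie 2.4 kcal/mol from the one at B3LYP-D3(BJ)/def2-TZVP.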